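Read as drawn, `Cc1ccc([N:4]=[N+:3]=[N-:1])cc1.CO[C:8](C)=[CH2:6]>>CO[C@@:8]1(C)[N:4](c2ccc(C)cc2)[N:3]=[N:1][CH2:6]1` puts a para-methylphenyl ring on N4, a methoxy group and a methyl group on C8, and two hydrogens on C6, while N1 stands at the open end of the azide. As drawn, from left to right, this step is a 1,3-dipolar cycloaddition of an azide to an alkene. Two bonds form, N4-C8 and N1-C6. C8-C6 drops to a single bond, and N4-N3 drops to a single bond as well. The product holds a five-membered ring of C8, N4, N3, N1 and C6.

From the structures, the forecaster reasoned that the methoxy group on C8 would push electron density onto C6. It reasoned that N1 would be the electrophilic end of the azide, so pairing C6 with N1 should be the matched orientation. The forecaster expected the two new bonds to form somewhat unevenly. It argued that this unevenness and the strong donor would lower the barrier relative to an unactivated alkene. The aryl ring on N4 and the two groups on C8 should cost some energy at the slower-forming bond. For the overall energy, the forecaster reasoned that trading the carbon-carbon pi bond and the azide's cumulated pi system for two new sigma bonds in a partly saturated ring should be strongly downhill. It judged that the quaternary carbon at C8 would not change that much.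

For the height of this barrier, here the level is ωB97M-V/def2-TZVP//B3LYP-D3(BJ)/def2-SVP in the gas phase, energies are told in electronic energy and a barrier is measured from the separated molecules, save where something else is named. The calculation finds a 20.2 kcal/mol barrier in electronic energy above the separated molecules at ωB97M-V/def2-TZVP//B3LYP-D3(BJ)/def2-SVP in the gas phase. The blind forecast of 18.0 kcal/mol for the barrier in electronic energy above the separated molecules at ωB97M-V/def2-TZVP//B3LYP-D3(BJ)/def2-SVP in the gas phase lies 2.2 kcal/mol under the calculated value.

The same saddle point can be revisited with other methods. Level after level on the same structures (the saddle point and the minima on both sides, from B3LYP-D3(BJ)/def2-SVP), the barrier in electronic energy above the separated molecules in the gas phase reads 12.8 kcal/mol at B3LYP-D3(BJ)/def2-SVP, 17.2 kcal/mol at ωB97X-D/def2-SVP, 21.7 kcal/mol at ωB97X-D/def2-TZVP and 20.2 kcal/mol at ωB97M-V/def2-TZVP. Two of these values can also be stated as shifts. Set against B3LYP-D3(BJ)/def2-SVP, ωB97X-D/def2-SVP//B3LYP-D3(BJ)/def2-SVP raises the barrier, counted from the separated molecules, by 4.4 kcal/mol; both barriers are in electronic energy in the gas phase. Set against B3LYP-D3(BJ)/def2-SVP, ωB97X-D/def2-TZVP//B3LYP-D3(BJ)/def2-SVP raises the barrier, counted from the separated molecules, by 8.9 kcal/mol; both barriers are in electronic energy in the gas phase.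

The step ends in the ring. The path closes with a -23.9 kcal/mol reaction energy in electronic energy between the minima at the two ends of the path at ωB97M-V/def2-TZVP//B3LYP-D3(BJ)/def2-SVP in the gas phase. The same minima also carry a -18.9 kcal/mol reaction energy in electronic energy between the minima at the two ends of the path at B3LYP-D3(BJ)/def2-SVP in the gas phase. The separate molecules come to a -30.0 kcal/mol reaction energy in electronic energy between the separate, relaxed molecules of the two sides at ωB97M-V/def2-TZVP//B3LYP-D3(BJ)/def2-SVP in the gas phase. The blind forecast of -30.0 kcal/mol for the reaction energy in electronic energy between the separate, relaxed molecules of the two sides at ωB97M-V/def2-TZVP//B3LYP-D3(BJ)/def2-SVP in the gas phase is exactly the calculated value and counts as a hit.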